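The forecaster could see the drawing and the list of bonds that change, and it could see no energy, no distance and no charge from the calculation. The step as drawn is `C[C:8](C)([CH2:2]C(F)F)[N+:6](C)(C)[O-:3]>>C[C:8](C)=[CH:2]C(F)F.C[N:6](C)[OH:3]`.

Read it as you would read any scheme. On the left, N6 carries two methyl groups, the negatively charged oxygen O3 and the carbon C8. C8 carries two methyl groups of its own and C2, and C2 carries H2 and a difluoromethyl group. On the right stand an alkene and a hydroxylamine. H2 has to travel from C2 to O3: H2-C2 breaks, H2-O3 forms, C8-N6 breaks, and C2-C8 rises to a double bond. The step drawn here, read from left to right, is a Cope elimination.

The forecaster reasoned that O3 should be a strong internal base. It reasoned that the two methyl groups on C8 should weaken C8-N6 and ease its cleavage. The forecaster argued that the trisubstituted alkene should be well stabilised by its alkyl groups. The forecaster thought that the difluoromethyl group should make H2 more acidic and the transfer to O3 easier. Both effects were expected to lower the barrier against a parent compound without these groups. The forecaster pictured C8-N6 clearly stretched and H2-O3 somewhat longer than its final length. It reasoned that the substituents would leave both bond changes balanced and the transition state central.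

Now to the calculation, which locates a transition state with a single imaginary frequency of 1087i cm-1. The path has a single stage. For the energies, energies are given in electronic energy at ωB97M-V/def2-TZVP//B3LYP-D3(BJ)/def2-SVP in the gas phase and a barrier is counted from the minimum at the reactant end of the path, unless something else is named. The climb comes out as a barrier of 20.5 kcal/mol in electronic energy above the minimum at the reactant end of the path at ωB97M-V/def2-TZVP//B3LYP-D3(BJ)/def2-SVP in the gas phase. The blind forecast of 26.0 kcal/mol for the barrier in electronic energy above the minimum at the reactant end of the path at ωB97M-V/def2-TZVP//B3LYP-D3(BJ)/def2-SVP in the gas phase was 5.5 kcal/mol too high. The two products, `CC(C)=CC(F)F` and `CN(C)O`, come with a -2.9 kcal/mol reaction energy in electronic energy between the minima at the two ends of the path at ωB97M-V/def2-TZVP//B3LYP-D3(BJ)/def2-SVP in the gas phase.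

Next, the geometry. The bond to nitrogen opens with a C8-N6 distance of 1.61 Å at the reactant end of the path and reaches a C8-N6 distance of 2.12 Å at the transition state. The forecast of 2.05 Å for C8-N6 was 0.07 Å too short, which counts as a hit.

The hydrogen comes next. On the carbon side, the path opens with an H2-C2 distance of 1.10 Å at the reactant end of the path and reaches an H2-C2 distance of 1.33 Å at the transition state. On the oxygen side, the hydroxylamine has an H2-O3 distance of 0.97 Å at the product end of the path, and the saddle of the path has an H2-O3 distance of 1.27 Å at the transition state. The forecast of 1.30 Å for H2-O3 was 0.03 Å too long, which counts as a hit.

What moves in the imaginary mode? Of the stretching of the three forming and breaking bonds in the imaginary mode, H2-O3 makes up 53%; of the stretching of the three forming and breaking bonds in the imaginary mode, C8-N6 makes up 0%. Along the path H2-C2 and H2-O3 change together.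

To see how far each bond has come, the measure is electronic. Bond orders are Wiberg bond orders in the IAO basis and charges are IAO charges, at B3LYP-D3(BJ)/def2-SVP. The transition state has H2-O3 with a bond order of 0.41 at the transition state, H2-C2 with a bond order of 0.47 and C8-N6 with a bond order of 0.40, and beside them stands C2-C8 with a bond order of 1.25.

Then the charges on the two atoms that carry the formal charges. The oxygen goes from a charge of -0.70 e on O3 at the reactant end of the path to a charge of -0.50 e on O3 at the transition state. The nitrogen goes from a charge of 0.26 e on N6 at the reactant end of the path to a charge of 0.10 e on N6 at the transition state.

Finally, the bonds on a common scale. H2-O3 stands at 46% of its change in bond order, H2-C2 stands at 48% of its change in bond order, and C8-N6 stands at 52% of its change in bond order. On average the three forming and breaking bonds stand at 48% of their change in bond order, with a synchronicity of 0.97 at the transition state. The blind forecast that the transition state would be central holds: the transition state is central.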